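What could the forecaster see, and what was hidden? It saw the two reactants, `[H]/N=[C:3](/C)[N:9](N)N` and `C[CH2:6]C`, and the two products, `[H]/N=[C:3](/C)[CH:6](C)C` and `N[NH:9]N`. It was told which bonds change. It saw no energy, no length and no bond order from any calculation.

The drawn structures say this. C6 is the middle carbon of propane and carries H6 and two methyl groups. C3 is the imine carbon, with a methyl group and N9 on it, and N9 carries two amino groups. Between the reactants and the products, C6-C3 forms and H6-N9 forms. C6-H6 breaks and N9-C3 breaks. The four reacting atoms make a ring of four at the transition state.

How high should the barrier be? The forecaster reasoned that an alkane carbon-hydrogen bond with no catalyst and no polar activation would be hard to exchange against a carbon-nitrogen single bond. It thought that a four-membered transition state would be electronically unfavourable, so the barrier should be very high. The forecaster argued that the imine carbon could accept the developing carbon centre, and that the lone pair on N9 could take H6 in a proton-like manner. Both features were expected to bring the barrier down somewhat. The forecaster assumed that giving up the conjugation of N9 with the imine unit would add to the cost.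

How long should the changing bonds be at the saddle point? The forecaster expected H6 to be considerably transferred, with C6-H6 stretched accordingly. The new carbon-carbon contact was expected to remain long, because the forecaster thought that carbon-carbon bonding would be the less advanced change in a tight four-centre geometry.

Where should the transition state stand between the two sides? The forecaster reasoned that the energy change would be near zero and that both breaking bonds would be partly stretched, so it guessed a central transition state.

The RGD1 data set reports no path followed from this saddle point at a DFT level; it assigned the saddle point to this reaction with a trained classifier. The saddle point and the energies are the set's: electronic energies at B3LYP-D3/TZVP in the gas phase, each side as the set optimised it, each molecule on its own. Ours, at B3LYP-D3(BJ)/def2-SVP on the set's geometries, are the bond orders (Wiberg, IAO basis) and the IAO charges.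

The geometry is what has to be known next. For the new carbon-carbon contact the optimised saddle point has a C6-C3 distance of 2.45 Å at the transition state. The forecast of 2.20 Å for C6-C3 is 0.25 Å shorter than the calculated value. The bond from carbon to hydrogen comes after that, and the same structure shows a C6-H6 distance of 1.79 Å. On this second length, the forecast of 1.50 Å for C6-H6 is 0.29 Å shorter than the calculated value. The other two sides of the ring complete the picture, with an H6-N9 distance of 1.09 Å and an N9-C3 distance of 1.61 Å.

Lengths alone do not say how much bonding there is. What do the bond orders add? For the two forming bonds, the bond order of H6-N9 at the transition state, 0.65, is larger than that of C6-C3, 0.27. For the two breaking bonds, the bond order of C6-H6 at the transition state, 0.17, is smaller than that of N9-C3, 0.75.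

How far has each bond come as a share of its own change? On the hydrogen's two bonds: C6-H6 has made 82% of its change in bond order at the transition state, and H6-N9 has made 71% of its change in bond order. On the two bonds at C3: C6-C3 has made 27% of its change in bond order, and N9-C3 has made 33% of its change in bond order. The four shares are spread out, and the calculation condenses the spread into a synchronicity of 0.71 at the transition state. One figure places the saddle point between the two sides: on average the four forming and breaking bonds stand at 53% of their change in bond order at the transition state. As to that placement, the blind forecast that the transition state would be central holds: the saddle point is central.

The energies remain. What separates the two sides? The computed energies yield a reaction energy that comes to 6.3 kcal/mol. For the back reaction there is a 75.3 kcal/mol reverse barrier above the separate products. In the forward direction the saddle point stands at a barrier of 81.6 kcal/mol above the separate reactants. Against this height, the blind forecast of 85.0 kcal/mol for the barrier lies 3.4 kcal/mol over the calculated value.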